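Student: Can you walk me through what happens to the five-membered ring in this molecule, bond by bond?

Tutor: Gladly. Here is the whole step, with the reacting atoms labelled: `CCC(=O)c1cccc(-[n:4]2[n:7][c:9](C)[o:3][c:5]2=O)c1>>CCC(=O)c1cccc([N-:4][N+:7]#[C:9]C)c1.O=[C:5]=[O:3]`. The step drawn here, read from left to right, is a loss of carbon dioxide from a 1,3,4-oxadiazol-2(3H)-one to a nitrile imine.

Begin at the reactant end of the path and read the left side atom by atom. The ring has five members: N4, N7, C9, O3 and C5. N4 carries a benzene ring, and that benzene ring bears a propanoyl group in the meta position. N7 links N4 to C9. C9 carries a methyl group and is joined to O3. O3 is joined to C5, which holds a doubly bonded oxygen outside the ring and is also joined to N4, closing the ring.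

Now read the right side, where there are two species. One is carbon dioxide, built from C5, O3 and the outer oxygen. The other keeps the benzene ring with its propanoyl group and ends in a chain of N4, N7 and C9, with the methyl group still on C9. In that chain N4 has a negative formal charge, N7 has a positive one, and N7 and C9 are joined by a triple bond.

Set the two sides against each other. Two ring bonds break, C9-O3 and N4-C5. These two cuts leave C5, O3 and the outer oxygen as one unit, and C5-O3 rises to a double bond.

To follow the path we need two conventions: unless something else is named, an energy here is an electronic energy at B3LYP-D3(BJ)/def2-SVP in the gas phase, and a barrier is counted from the minimum at the reactant end of the path. Also, by bond order is meant the Wiberg bond order in the IAO basis.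

The two bonds to watch are C9-O3 and N4-C5: 2% into the stretch of the path in which the bonds change, the electronic energy at B3LYP-D3(BJ)/def2-SVP in the gas phase stands at 8.4 kcal/mol above the minimum at the reactant end of the path; C9-O3 is 1.48 Å long (bond order 0.97), N4-C5 is 1.41 Å long (1.08). In the calculation, along the path the bonds change in one stage.

Where does the transition state lie? The transition state lies at 53% of the stretch of the path in which the bonds change, and judged by how far the bond changes have come, the transition state is late.

How high does it stand? The calculation gives a 53.1 kcal/mol barrier in electronic energy above the minimum at the reactant end of the path at B3LYP-D3(BJ)/def2-SVP in the gas phase. Beside it stands a 58.6 kcal/mol barrier in electronic energy above the minimum at the reactant end of the path at ωB97M-V/def2-TZVP//B3LYP-D3(BJ)/def2-SVP in the gas phase.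

And how do C9-O3 and N4-C5 stand at that transition state? 53% into the stretch of the path in which the bonds change, the electronic energy at B3LYP-D3(BJ)/def2-SVP in the gas phase stands at 53.1 kcal/mol above the minimum at the reactant end of the path; C9-O3 is 2.30 Å long (bond order 0.15), N4-C5 is 1.75 Å long (0.54).

The point at 53% of that stretch is not the path's end: its energy stands 16.1 kcal/mol above the minimum at the product end of the path. The step as drawn carries a 37.0 kcal/mol reaction energy in electronic energy between the minima at the two ends of the path at B3LYP-D3(BJ)/def2-SVP in the gas phase.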